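Bonds to break in `CC(C)(C)[C:6]1=[CH:4][CH2:8][O:7][S@@:3](=O)[CH2:5]1>>CC(C)(C)[C:6]([CH:4]=[CH2:8])=[CH2:5].O=[S:3]=[O:7]`: C5-S3 and C8-O7. The step drawn here, read from left to right, is a retro-hetero-Diels-Alder loss of sulfur dioxide from a sultine to a diene. No bond has to be made between atoms that start apart: the other four changes are changes of order between atoms already joined. The reactant is a six-membered ring, read around as S3, O7, C8, C4, C6, C5 and back to S3. S3 stands between the ring oxygen O7 and the methylene carbon C5, and it carries a second oxygen outside the ring, doubly bonded. That oxygen has no bond on the list of changes and stays on S3. S3 is drawn as a stereocentre. C8 is a second methylene carbon, bound to O7 and C4. The one carbon-carbon double bond of the ring is C6-C4: C4 carries one hydrogen, and C6 carries a tert-butyl group and has C5 as its other ring neighbour. Both bonds that break start from the sulfur-oxygen unit, C5-S3 on the sulfur side and C8-O7 on the oxygen side. The reacting atoms at the transition state form a ring of six atoms, and the shape is exo. Two molecules come out. In the open carbon chain, C5-C6 rises to a double bond, C4-C8 rises to a double bond and C6-C4 drops to a single bond, which leaves C5 and C8 as methylene ends and the tert-butyl group on C6. In the other molecule, O7-S3 rises to a double bond, and S3 now bears two doubly bonded oxygens and no carbon. Counted from the reactant at its lowest located minimum: electronic energies, gas phase, geometries from B3LYP-D3(BJ)/def2-SVP throughout. From M06-2X/def2-TZVP to ωB97M-V/def2-TZVP this step's barrier goes from 27.0 kcal/mol to 26.1 kcal/mol: by -0.9 kcal/mol. Of its class 78 steps are computed alike: for them that move has a median of -0.1 kcal/mol, and eight of ten lie between -0.9 kcal/mol and +0.5 kcal/mol: this step lies at the lower edge of that span. Between M06-2X/def2-TZVP and ωB97M-V/def2-TZVP the class's median move is small, -0.1 kcal/mol: on a next step of this class computed alike it is the allowance that counts: 0.8 kcal/mol around the barrier at M06-2X/def2-TZVP with the median added, as in eight of ten or more of these steps. On this step itself 27.0 kcal/mol with the median added gives 26.9 kcal/mol, 0.8 kcal/mol from the 26.1 kcal/mol at ωB97M-V/def2-TZVP: within that allowance.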